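`CC1(C)[N:3](C)[CH2:5]1`

Two bonds change in this reaction: C5-H5 breaks and N3-H5 forms. Which other reactions change the same two bonds, and what can they say about this one ahead of its own calculation?

The reactant `C[N:3]1[CH2:5]C1(C)C` is a ring of three atoms as drawn: the nitrogen N3, the carbon C5, and a carbon that bears two methyl groups. N3 carries a further methyl group, and C5 carries the hydrogen H5 that moves. With labels the step is written `CC1(C)[N:3](C)[CH2:5]1>>CC1(C)[NH+:3](C)[CH-:5]1`. In the product `C[NH+:3]1[CH-:5]C1(C)C` the same ring is kept, N3 now holds the former H5 and a formal positive charge, and C5 holds a formal negative charge. N3 and C5 are bonded to one another, so the hydrogen passes between neighbours, and the reacting atoms H5, N3 and C5 form a ring of three atoms at the transition state.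

What makes a set of reactions a class with this one?

What makes these reactions one class: N3-H5 forms, and C5-H5 breaks; one reactant molecule; the data set of Grambow, Pattanaik and Green, computed anew at B3LYP-D3(BJ)/def2-SVP. Nothing else is shared by rule. The numbers of the class are counted over 52 of the reactions of this class from the data set of Grambow, Pattanaik and Green that we have computed anew, drawn by lot, each with a path of our own that joins its two ends.

The geometry of the saddle point is taken up ahead of the energies. How long is the bond from hydrogen to nitrogen at such saddle points? The count over those reactions yields a median N3-H5 length of 1.18 Å at the transition states of the class and a 10th-percentile N3-H5 length of 1.15 Å. For the bond from carbon to hydrogen it yields a median C5-H5 length of 1.39 Å, with a 10th-percentile C5-H5 length of 1.35 Å and a 90th-percentile C5-H5 length of 1.57 Å. These are statistics of a count; the lengths of this reaction's own saddle point are a separate matter. Carried over to the present case, the class card's estimate of 1.18 Å for N3-H5 at the transition state, made without this reaction, came out 0.02 Å too long. Likewise, the class card's estimate of 1.39 Å for C5-H5 at the transition state, made without this reaction, came out 0.01 Å too short. The optimised saddle point of this reaction itself has lengths of 1.16 Å for N3-H5 and 1.40 Å for C5-H5 at the transition state. As to its place on the path, this is a late transition state.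

How high is the barrier? A convention is needed at this point: barriers are counted from the minimum at the reactant end of the path; unless something else is named they are given in electronic energy, in the gas phase, at ωB97M-V/def2-TZVP//B3LYP-D3(BJ)/def2-SVP. The starting value from the class is a median barrier of the class of 69.9 kcal/mol in electronic energy above the minimum at the reactant end of the path. It is a median, and it is not this reaction's barrier. For the present reaction, the class card's estimate of 70.0 kcal/mol for the barrier in electronic energy above the minimum at the reactant end of the path at ωB97M-V/def2-TZVP//B3LYP-D3(BJ)/def2-SVP in the gas phase, made without this reaction, came out 3.3 kcal/mol too high. That figure is an estimate from other reactions, and it is distinct from a calculation of this one. How reliable is such an estimate over the reactions counted? The test that answers this gives a mean absolute error of 6.9 kcal/mol for the card's own estimate of the barrier in electronic energy (the median of the other members), each member left out in turn. What remains is the result for this reaction's own path. Between the two minima, the ring with neutral atoms and the ring with separated formal charges, the calculation finds a reaction energy of 49.1 kcal/mol in electronic energy between the minima at the two ends of the path at ωB97M-V/def2-TZVP//B3LYP-D3(BJ)/def2-SVP in the gas phase. The climb to the saddle point comes out as a barrier of 66.7 kcal/mol in electronic energy above the minimum at the reactant end of the path at ωB97M-V/def2-TZVP//B3LYP-D3(BJ)/def2-SVP in the gas phase.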